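Which bonds have to be made and broken in the step `O=[C:4]1[CH:9]=[CH:7][C@:5]1(F)c1ccncc1>>O=[C:4]=[CH:9]/[CH:7]=[C:5](\F)c1ccncc1`?

The step drawn here, read from left to right, is an electrocyclic ring opening of a cyclobutenone to a vinylketene.

C4-C5 has to break, and it is the one bond that does; no two atoms that stand apart on the left are joined on the right. The reactant is a four-membered ring of C4, C9, C7 and C5. C4 is its ketone carbon, C9-C7 is its double bond, and C5 is its one saturated carbon, drawn as a stereocentre. With C4-C5 gone, the ring is open and the product is a chain. In the drawing, C4-C9 rises to a double bond, C9-C7 drops to a single bond, and C7-C5 rises to a double bond. C4 in the product is the central carbon of a ketene, with double bonds to oxygen and to C9. C9 and C7 each carry one hydrogen. C5 bears a fluorine and a pyridine ring, attached through the ring carbon opposite the nitrogen. On the product side C5 is an alkene carbon and no longer a stereocentre. The double bond C7-C5 has a drawn geometry: the fluorine stands on the same side as C9, and the pyridine ring on the same side as the hydrogen of C7.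

A single level serves throughout, B3LYP-D3(BJ)/def2-SVP in the gas phase, for geometries and harmonic frequencies too; throughout this class one molecule becomes another; each reaction energy is the difference between the reactant and the product, each at its lowest located minimum: what the product side has, less what the reactant side has; each species counts as an ideal gas at 1 atm, 298.15 K. The electronic reaction energy of this step, -13.9 kcal/mol, becomes -15.0 kcal/mol in free energy: the correction amounts to -1.1 kcal/mol. -1.1 kcal/mol is the entropy term by itself: with the count of molecules unchanged, translation carries over and rotation nearly so. Over 14,077 computed steps of every class in which one molecule becomes another (up to 26 non-hydrogen atoms), the correction has a median of 0.0 kcal/mol, and four in five lie between -1.7 kcal/mol and +2.8 kcal/mol; a step of an unknown class can go by its electronic reaction energy alone, give or take 2.8 kcal/mol. Narrowed to this class (919 counted steps) the median correction is -1.8 kcal/mol and four in five fall between -2.7 kcal/mol and -0.9 kcal/mol; this step lies inside that range. The finer rule puts the reaction energy in free energy of a further step of the class at its electronic reaction energy less 1.8 kcal/mol, margin 0.9 kcal/mol, that range's farthest reach from its median; both margins are on the correction between the two kinds of energy, neither on the level's own error. This step by the coarser rule: -13.9 kcal/mol unchanged, against -15.0 kcal/mol from the calculation, a gap of 1.1 kcal/mol, inside that rule's margin of 2.8 kcal/mol. By the class's median, -13.9 kcal/mol less 1.8 kcal/mol, the estimate for this step is -15.7 kcal/mol: a gap of 0.7 kcal/mol to the computed -15.0 kcal/mol, inside the class's margin of 0.9 kcal/mol; of the two the class's rule lands nearer.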